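Begin with what the drawings settle. Two enones, `C=C[C:7](=[O:3])[CH:6]=[CH2:1]` and `[CH2:1]=[CH:6][C:7](=[O:3])C1CC1`, each meet cyclobutene, `[CH:4]1=[CH:2]CC1`. In each enone, C1 is the methylene end, C6 the next carbon, C7 the carbonyl carbon and O3 its oxygen; C2 and C4 are the two alkene carbons of the four-membered ring. C1-C2 forms and O3-C4 forms, the reacting atoms make a ring of six atoms at the transition state, and the path is exo in both reactions. One thing differs: the group on C7, vinyl in one member and cyclopropyl in the other. C7 takes no new bond to the partner. It stands next to O3 and C6, inside the chain of reacting atoms.

What could a group in that position do to the barrier? The forecaster reasoned that the occupied orbital of cyclobutene would interact with the empty orbital of the enone, and that a lower empty orbital would mean a lower barrier. It expected the conjugated vinyl group to push that empty orbital down. The forecaster thought the cyclopropyl group would act as a mild donor and nudge the orbital up. It judged that the effect would stay moderate because C7 is an internal atom. The forecaster concluded that the vinyl member would have the lower barrier.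

Any claim of this kind needs a stated convention: barriers are counted from the separated molecules; unless something else is named they are given in electronic energy, in the gas phase, at ωB97M-V/def2-TZVP//B3LYP-D3(BJ)/def2-SVP. Now the order of the two members. The blind forecast that the vinyl member would have the lower barrier holds: the barrier in electronic energy above the separated molecules at ωB97M-V/def2-TZVP//B3LYP-D3(BJ)/def2-SVP in the gas phase for the vinyl member, 19.5 kcal/mol, is lower than that for the cyclopropyl member, 21.5 kcal/mol. How large is the effect? The barrier in electronic energy above the separated molecules at ωB97M-V/def2-TZVP//B3LYP-D3(BJ)/def2-SVP in the gas phase of the vinyl member lies 2.0 kcal/mol below that of the cyclopropyl member. The blind forecast of 1.5 kcal/mol for the gap by which the vinyl member would lie below the other, both barriers taken in electronic energy above the separated molecules at ωB97M-V/def2-TZVP//B3LYP-D3(BJ)/def2-SVP in the gas phase, came out 0.5 kcal/mol too small, which counts as a hit.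

The next thing to know is how the bonds stand at each transition state, and here the bond orders are of Wiberg's kind, in the IAO basis, at B3LYP-D3(BJ)/def2-SVP. Where on the path do the two saddle points sit? The transition state is early in both members.

C7 is bonded to O3, and the bond to ask about at once is O3-C4. The optimised structures have 2.09 Å for C1-C2 and 2.17 Å for O3-C4 at the transition state of the vinyl member, beside 2.04 Å for C1-C2 and 2.19 Å for O3-C4 at the transition state of the cyclopropyl member. Set side by side, the two members are about the same in the O3-C4 distance, the mean share of their change in bond order that the two forming bonds have made and the synchronicity, all at the transition state. What of C1-C2, at the other end of the chain? In the calculation, C1-C2 at the transition state of the vinyl member, 2.09 Å, is longer than that bond at the transition state of the cyclopropyl member, 2.04 Å. And how do the two forming bonds compare within one member? For the member with the three-membered ring, at the transition state of the cyclopropyl member, O3-C4 is less advanced than C1-C2.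

Where does the step end? As drawn, each product holds a six-membered ring with oxygen in it, fused to the four-membered ring; C1-C6, C7-O3 and C2-C4 drop to single bonds, and C6-C7 rises to a double bond with the varied group still on C7. The energies of the two sides settle the rest: the reaction energy in electronic energy between the separate, relaxed molecules of the two sides at ωB97M-V/def2-TZVP//B3LYP-D3(BJ)/def2-SVP in the gas phase for the vinyl member, -36.9 kcal/mol, is lower than that for the cyclopropyl member, -32.8 kcal/mol. One check remains, on the energies from the level of the geometries themselves. There, the barrier in electronic energy above the separated molecules at B3LYP-D3(BJ)/def2-SVP in the gas phase for the cyclopropyl member, 14.9 kcal/mol, is higher than that for the vinyl member, 12.9 kcal/mol.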